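The reactant `N[C:4]1=[CH:5]C[C:3](=O)[NH:2]N1` is a six-membered ring. In it the carbonyl carbon C3 is bonded to the ring nitrogen N2, which bears a hydrogen and is joined to a second ring nitrogen. That second nitrogen sits on C4, the carbon that also carries the exocyclic amino group and is drawn with a double bond to C5. A methylene group links C5 to C3. The product `N[C:4]1([CH:5]2C[C:3]2=O)N[NH:2]1` holds two three-membered rings joined through the bond between C4 and C5. One ring is made of C5, the methylene carbon and the carbonyl carbon C3. The other ring is made of C4 and the two nitrogens. To get there, C3-C5 forms, N2-C4 forms and N2-C3 breaks, while C4-C5 drops to a single bond. The four reacting atoms N2, C3, C5 and C4 make up a ring of four atoms at the transition state.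

From the structures the forecaster expected the amino group on C4 to push electron density onto C5, so that C5 would attack the carbonyl carbon. The forecaster reasoned that this attack would expel N2 from C3, so that the cleavage would belong to the opening part of the path. It reasoned that the freed N2 would swing across to C4 only afterwards, and it therefore expected an acyl transfer stage and then a ring closure stage over one saddle. The forecaster thought the product should lie above the reactant in energy, since two small rings are made and the amide and enamine conjugation would be given up. The forecaster concluded that the transition state should resemble the product, and it expected a barrier beyond what a thermal process would tolerate.

Two conventions are needed to follow the path. For the energies, the level is B3LYP-D3(BJ)/def2-SVP in the gas phase and the energies are given in electronic energy, unless something else is named; a barrier is counted from the minimum at the reactant end of the path. For the bonds, by bond order is meant the Wiberg bond order in the IAO basis.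

The place to look in the middle of the path is the carbonyl carbon C3, which sits between its old partner N2 and its new partner C5, with N2 also facing C4. The calculation gives the following state there: 52% into the stretch of the path in which the bonds change, the electronic energy at B3LYP-D3(BJ)/def2-SVP in the gas phase stands at 84.8 kcal/mol above the minimum at the reactant end of the path; C3-C5 is 1.69 Å long (bond order 0.54), N2-C4 is 2.08 Å long (0.14), N2-C3 is 2.01 Å long (0.51). The remaining question at that point concerns the closure of the ring of C4 and the two nitrogens. As for the sequence of the two new bonds, along the path C3-C5 changes before N2-C4. On the amide bond and the nitrogen ring closure: the blind forecast that N2-C3 would change before N2-C4 along the path has the numbers leaning in its favour: they put N2-C3 ahead, though not by enough on every measure for a firm call. On the number of stages: the forecast that the path would run in two stages does not hold: the path runs in one stage.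

Where does the top of the path lie? On its position: the forecast that the transition state would be late holds: judged by how far the bond changes have come, the transition state is late. For its height the calculation gives a barrier in electronic energy above the minimum at the reactant end of the path at B3LYP-D3(BJ)/def2-SVP in the gas phase that comes to 91.6 kcal/mol. On the same geometries the calculation gives a barrier in electronic energy above the minimum at the reactant end of the path at ωB97M-V/def2-TZVP//B3LYP-D3(BJ)/def2-SVP in the gas phase that comes to 90.1 kcal/mol. On the height: the blind forecast of 65.0 kcal/mol for the barrier in electronic energy above the minimum at the reactant end of the path at B3LYP-D3(BJ)/def2-SVP in the gas phase lies 26.6 kcal/mol under the calculated value.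

Beyond the top, what is left to inspect is how the two small rings stand at the product end of the stretch, and what the energy is there: 99% into the stretch of the path in which the bonds change, the electronic energy at B3LYP-D3(BJ)/def2-SVP in the gas phase stands at 74.8 kcal/mol above the minimum at the reactant end of the path; C3-C5 is 1.50 Å long (bond order 0.91), N2-C4 is 1.52 Å long (0.85), N2-C3 is 2.39 Å long (0.06).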